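`Cl[C:9]#[N+:2][O-:8].FC(F)(F)/[N:3]=[CH:4]/c1ccccc1>>FC(F)(F)[N:3]1[C:9](Cl)=[N:2][O:8][C@@H:4]1c1ccccc1`

`[CH:9]#[N+:2][O-:8].FC(F)(F)/[N:3]=[CH:4]/c1ccccc1>>FC(F)(F)[N:3]1[CH:9]=[N:2][O:8][C@H:4]1c1ccccc1`

One class holds both reactions shown: taken from left to right as drawn, either one is a 1,3-dipolar cycloaddition of a nitrile oxide to an imine.

The imine `FC(F)(F)/[N:3]=[CH:4]/c1ccccc1` stands on the left-hand side of both the chloro member and the hydrogen member, with a trifluoromethyl group on N3, a phenyl group on C4 and a double bond between these two atoms. Its partner on that side is a nitrile oxide: `[O-:8][N+:2]#[C:9]Cl` in the chloro member, `[CH:9]#[N+:2][O-:8]` in the hydrogen member. Each is an open chain of C9, N2 and O8, with a triple bond C9-N2, a positive formal charge on N2 and a negative one on O8. The right-hand side of each reaction is a single molecule, `FC(F)(F)[N:3]1[C:9](Cl)=[N:2][O:8][C@@H:4]1c1ccccc1` in the chloro member and `FC(F)(F)[N:3]1[CH:9]=[N:2][O:8][C@H:4]1c1ccccc1` in the hydrogen member, whose ring of five atoms runs N3, C9, N2, O8, C4. Two bonds form, present on the right-hand side and absent from the left: C9-N3 and O8-C4. No bond breaks outright. N3-C4 drops to a single bond, C9-N2 stands as a double bond on the right-hand side, and the formal charges on N2 and O8 are gone. The one group changed from one member to the other is a chlorine atom in the chloro member and a hydrogen atom in the hydrogen member. On each side it is bound directly to C9, an atom whose bonds change: on the left-hand side at the end of the triple bond, on the right-hand side on the ring carbon between N3 and N2.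

A reaction energy is, for both members, the difference between the separate, relaxed molecules of the two sides, left-hand side subtracted from right-hand side; what is compared throughout is the electronic reaction energy at B3LYP-D3(BJ)/def2-SVP; structures are not part of the comparison: reactants and products are the gas-phase ones in both media; lower means further towards the negative; at 1.0 kcal/mol or less apart, two reaction energies are too close to call.

The reaction energies in the gas phase are -39.3 kcal/mol (the chloro member) and -33.3 kcal/mol (the hydrogen member); the chloro member's reaction energy is the lower of the two, by 6.0 kcal/mol.

Taken in a conductor-like polarizable continuum model of acetonitrile, the reaction energy is -37.4 kcal/mol in the chloro member's case and -31.6 kcal/mol in the hydrogen member's: a difference of 5.8 kcal/mol, and the chloro member lies lower.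

Run the hydrogen member's reaction forwards and the chloro member's backwards, on paper: the energy of that exchange is the hydrogen member's reaction energy less the chloro member's.

On going from the gas phase to the conductor-like model of acetonitrile the reaction energy of the chloro member shifts by +1.9 kcal/mol, the one of the hydrogen member by +1.7 kcal/mol; the difference reads +6.0 kcal/mol in the gas phase and +5.8 kcal/mol in the conductor-like model of acetonitrile and so changes by 0.2 kcal/mol.

In this class, where 79 pairs of 66 reactions are counted, this change of medium shifts a reaction energy by 0.7 kcal/mol and the difference within a pair by 0.8 kcal/mol, median sizes; in eight pairs out of ten the difference changes by at most 1.4 kcal/mol; a lower member is named in the gas phase in 66 pairs; in the conductor-like model of acetonitrile that member stays lower in 65, gives way in none, and the call is too close in 1; that count includes this pair.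

Given a further pair from this class, the difference in the gas phase serves as the estimate in the conductor-like model of acetonitrile, to within 1.4 kcal/mol eight times out of ten; the ranking is kept in 65 of 66 ranked pairs; single reaction energies are shifted no more than differences in this class: 0.7 kcal/mol against 0.8 kcal/mol in the median; the 1.4 kcal/mol reflects how the differences scatter, not how accurate the continuum model is.

Carried over unchanged, this pair's difference would be off by 0.2 kcal/mol, within the 1.4 kcal/mol allowed; in the gas phase as in the conductor-like model of acetonitrile, the lower reaction energy belongs to the chloro member.

How often such an estimate holds was counted on some computed cases of the class; for further cases it may hold less often.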